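`COc1ccc([C:7]2=[CH:2][S:4][C@@H:3]2C)cc1>>COc1ccc(/[C:7]([CH:2]=[S:4])=[CH:3]\C)cc1`

`CC(C)(C)[C:7]1=[CH:2][S:4][C@H:3]1C>>CC(C)(C)/[C:7](=[CH:3]\C)[CH:2]=[S:4]`

The pair shown is made of two reactions of a single class: each time, from left to right as drawn, a four-electron ring opening of a 2H-thiete.

The single change between the two structures: the group on C7, which is a 4-methoxyphenyl group in the 4-methoxyphenyl member and a tert-butyl group in the tert-butyl member. Left-hand side, both members: a four-membered ring of C7, C2, S4 and C3, with a double bond between C7 and C2 and a methyl group on C3. Right-hand side, both members: no ring, just an open chain running from S4 through C2 and C7 to C3, with the methyl group on C3 at the chain's end. Bond changes, told once for both members. S4-C3 breaks. S4-C2 rises to a double bond. C7-C3 rises to a double bond. C2-C7 drops to a single bond. No bond appears between atoms that were unconnected on the left. Where the changed group sits: directly on C7 on both sides, and C7 is itself an atom whose bonds change, with its double bond to C2 on the left and its double bond to C3 on the right. The lost bond, S4-C3, lies next to C7, through C3.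

Only the kind of energy changes; level and medium stay B3LYP-D3(BJ)/def2-SVP and the gas phase; both reaction energies are defined alike: the difference between the reactant and the product, each at its lowest located minimum, with the left-hand side subtracted; lower means further towards the negative; at 1.0 kcal/mol or less apart, two reaction energies are too close to call; structures are not part of the comparison: reactants and products are those of B3LYP-D3(BJ)/def2-SVP, and so are the harmonic frequencies; free energy is meant at 298.15 K, with each molecule as an ideal gas at 1 atm.

Taken in electronic energy, the reaction energy is -4.3 kcal/mol in the 4-methoxyphenyl member's case and 0.6 kcal/mol in the tert-butyl member's: a difference of 4.9 kcal/mol, and the 4-methoxyphenyl member lies lower.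

The 4-methoxyphenyl member has a reaction energy of -5.4 kcal/mol in free energy, the tert-butyl member one of -1.3 kcal/mol; the difference comes to 4.1 kcal/mol, and the lower value belongs to the 4-methoxyphenyl member.

The difference, the tert-butyl member's reaction energy less the 4-methoxyphenyl member's, is what a formal exchange would cost or give: the tert-butyl member's reaction forwards together with the 4-methoxyphenyl member's backwards.

As the kind of energy changes, the 4-methoxyphenyl member's reaction energy shifts by -1.1 kcal/mol, the tert-butyl member's by -1.9 kcal/mol; that takes the difference from +4.9 kcal/mol to +4.1 kcal/mol: a change of 0.8 kcal/mol.

The count for this class covers 87 pairs built from 82 reactions: a pair's difference changes by a median of 0.3 kcal/mol, against 0.7 kcal/mol for a reaction energy alone, both as sizes; in eight pairs out of ten the change is 0.7 kcal/mol or less; for the 64 pairs that can be ranked in electronic energy, the ranking in free energy is the same in 63, reversed in none and too close to call in 1; this pair is one of the pairs counted for the class.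

On a further pair from this class, take the difference in free energy to be its value in electronic energy: within 0.7 kcal/mol of that value eight times out of ten; the lower member stays the lower in 63 of 64 pairs that can be ranked; for a single reaction energy the median shift is 0.7 kcal/mol: at least twice a difference's 0.3 kcal/mol; the counts compare one setting with the other and give no verdict on the harmonic treatment.

In this pair the difference changes by 0.8 kcal/mol, outside the rule's 0.7 kcal/mol; the 4-methoxyphenyl member stays the lower member, in electronic energy and in free energy.

How often such an estimate holds was counted on some computed cases of the class; for further cases it may hold less often.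

With the geometries unchanged, a better level, ωB97M-V/def2-TZVP, gives electronic reaction energies of -0.1 kcal/mol for the 4-methoxyphenyl member and +6.6 kcal/mol for the tert-butyl member. In free energy that makes +4.7 kcal/mol for the tert-butyl member, which is uphill, not downhill.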